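`[Cl:9][C:5][Cl:8].COC[C:7]#[CH:6]`

Two chlorine atoms, Cl8 and Cl9, sit on C5 of dichlorocarbene, `Cl[C]Cl`, and they are the only atoms bonded to that carbon. The partner, `[CH:6]#[C:7]COC`, is a terminal alkyne. C6 bears one hydrogen, while C7 bears a methoxymethyl group: a methylene carbon that leads through an ether oxygen to a methyl group. That oxygen stands two bonds away from C7, so the triple bond carries no heteroatom directly. The two ends of the triple bond differ as drawn, with a hydrogen on C6 and a carbon substituent on C7.

The reaction as drawn is `[Cl:9][C:5][Cl:8].COC[C:7]#[CH:6]>>COC[C:7]1=[CH:6][C@@:5]1([Cl:9])[Cl:8]`.

C5 has two bonds to its neighbours in the carbene and four in the product. The two new bonds are C5-C6 and C5-C7, and both form in the same step. One carbon thus becomes attached to both ends of the alkyne, so a ring closes. The product, `COC[C:7]1=[CH:6][C:5]1([Cl:9])[Cl:8]`, is a cyclopropene: a three-membered ring of carbon atoms with one double bond in the ring. C6-C7, a triple bond in the alkyne, drops to a double bond. Each of the three ring carbons keeps what it brought: C5 holds both chlorines, C6 its hydrogen, and C7 the methoxymethyl group. No atom leaves, no hydrogen moves, and the product contains every atom of the two reactants. The ether oxygen and its two carbon neighbours are drawn alike on both sides of the arrow. How high is the barrier of this addition?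

Energies are electronic, at B3LYP-D3(BJ)/def2-SVP; the barrier is counted from the complex of the two partners; each number in a solvent rests on single points at the gas-phase geometries and is set against the gas phase; 0.5 kcal/mol or less counts as about the same. The calculation gives this addition a barrier of 1.0 kcal/mol in the gas phase. The conductor-like model raises the barrier by 0.5 kcal/mol in acetonitrile and raises it by 0.3 kcal/mol in toluene: both count as about the same as in the gas phase. SMD leaves the barrier unchanged to the tenth of a kcal/mol in acetonitrile and lowers it by 0.2 kcal/mol in toluene: both count as about the same as in the gas phase. For each solvent the two continuum models, the conductor-like one and SMD, give barriers within 0.5 kcal/mol of each other. By charge is meant the IAO charge. The labelled atoms are the carbene carbon C5, its chlorines Cl8 and Cl9, and the alkyne carbons C6 and C7; at them C5-C6 and C5-C7 form and C6-C7 drops to a double bond. Signs aside, the labelled atoms bear 0.16 e less charge at the transition state than at the reactant end of the path. Take 100 steps computed alike whose labelled atoms bear over 0.10 e less charge, signs aside, at the transition state: acetonitrile in the conductor-like model lowers the barrier in 31 of them, leaves it about the same in 35 and raises it in 34; this step is among the 35 with about the same barrier; in SMD acetonitrile leaves this step's barrier about the same.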